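The forecaster thought first of the cost to the ring in this step: `[C@H]12C(C)([C@H](CC[C@]1(C)C(C[c:10]1[cH:6][c:2](c(C=O)cc1O)[O:3][C:8](C)(C)[CH:9]=[CH2:1])=C(CC2)C)Br)C>>[C:2]1([C@H:6]([C:10](=C(O)C=C1C=O)CC1=C(CC[C@@H]2[C@@]1(CC[C@@H](C2(C)C)Br)C)C)[CH2:1][CH:9]=[C:8](C)C)=[O:3]`. In kind, the step is a Claisen rearrangement of an allyl aryl ether.

The forecaster reasoned that the benzene ring would be lost in the dienone product, and that this loss would make the step costly. Several features should make it cheaper. The forecaster argued that the two methyl groups on C8 would weaken the breaking bond. It reasoned that charge and radical character at C8 would be well stabilised in an allyl-like fragment. The formyl group should make the phenoxy fragment a better leaving group. The forecaster mistakenly thought that the hydroxyl and formyl groups would give the dienone a push-pull conjugation, and that this would pay back part of the cost to the ring; the two groups start out meta, and in the dienone the hydroxyl donates to C10, not to the formyl group. The remote bromide and the decalin framework should be spectators. The forecaster concluded that these features would lower the barrier.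

The forecaster pictured a dissociative transition state. It reasoned that the stabilised allyl fragment and the electron-poor aryloxy unit would both loosen the structure. The forecaster expected C8-O3 to be stretched and C1-C6 to stay long and weak.

Now the drawing itself. C1-C6 forms and C8-O3 breaks. O3-C2 becomes double, C9-C8 becomes double, and C1-C9 turns into a single bond. In the product, C6 carries a hydrogen and the chain that ends in C8, and C2 is a ketone carbon. The formyl group, the hydroxyl group and the bromide are untouched in the drawing.

A neural network potential named OrbMol v2 yielded both energies and geometries. The scale is gas-phase electronic energy, from the path's first minimum, unless noted.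

How high is the step? The computation yields a 34.6 kcal/mol barrier. The blind guess of 30.0 kcal/mol for the barrier proved 4.6 kcal/mol too low. The step also carries a 9.4 kcal/mol reaction energy between the minima at either end. One starting conformer stands behind the barrier.

Take the carbon-oxygen bond that breaks. The reactant has C8-O3 measuring 1.46 Å at the reactant end of the path, and the saddle point has a C8-O3 distance of 2.17 Å in the transition state. The guess of 2.30 Å for C8-O3 proved 0.13 Å too long.

A look at the bonding around these atoms comes next. The bond orders are of Wiberg's kind, taken from GFN2-xTB. The two ring bonds at C6 carry a bond order of 1.18 for C2-C6 in the transition structure and a bond order of 1.28 for C6-C10. On the oxygen side, the saddle point has a bond order of 1.47 for O3-C2. The three-carbon chain shows a bond order of 1.41 for C9-C8 and a bond order of 1.48 for C1-C9. The two bonds drawn as breaking and forming carry a bond order of 0.23 for C8-O3 and a bond order of 0.33 for C1-C6.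

That leaves the new carbon-carbon bond. The product has C1-C6 measuring 1.57 Å at the product end. The optimised saddle point has C1-C6 of length 2.18 Å in the transition structure. The forecast of 2.45 Å for C1-C6 came out 0.27 Å too long. The potential imitates ωB97M-V in def2-TZVPD. To agree with DFT on similar steps, the energy of the saddle point was lowered by three tenths of a kcal/mol.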